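A: The forecaster saw the structures, the bonds that change, the level, the medium and the question put to it. It saw no number of the calculation. The step it had in front of it was `C/[CH:3]=[CH:2]/[CH:6]=[CH:8]/COC/[CH:7]=[CH:5]/C>>C[C@@H:3]1[CH:2]=[CH:6][C@@H:8]2COC[C@H:7]2[C@@H:5]1C`.

B: What sort of step is that?

A: As drawn, from left to right, this step is an intramolecular Diels-Alder reaction.

B: Walk me through the atoms.

A: The diene runs from C3 through C2 and C6 to C8, and C3 bears a methyl group. The other reacting double bond joins C7 and C5, and C5 bears a methyl group too. A methylene, an oxygen and a second methylene link C8 to C7. C3-C5 and C8-C7 form. C2-C6 rises to a double bond, while C3-C2, C6-C8 and C5-C7 each drop to a single bond. The product has a six-membered ring of carbons fused to a five-membered ring that holds the oxygen.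

B: What did the forecaster make of the height of the barrier?

A: The forecaster reasoned that neither partner carried an electron-withdrawing group. It judged the barrier from neutral pairings of simple alkyl dienes with simple alkyl alkenes. The forecaster expected no help from the tether on the electronic barrier, and it expected a little resistance from the methyl on C5.

B: And the two forming bonds?

A: The forecaster expected them to be unequal. It reasoned that the tether should hold C8 and C7 close, so C8-C7 should be the more advanced bond. It argued that C3-C5 joined two methyl-bearing carbons that should repel each other, so that bond should trail.

B: Where should that put the transition state?

A: The forecaster pictured both bonds partly formed and the diene still largely flat, and it concluded that the transition state should sit midway between reactant and product.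

B: Now the calculation. How many stages does the path have?

A: The path has a single stage. For the height, energies are given in electronic energy at ωB97M-V/def2-TZVP//B3LYP-D3(BJ)/def2-SVP in the gas phase and a barrier is counted from the minimum at the reactant end of the path, unless something else is named.

B: Does the surrounding medium move the barrier?

A: At B3LYP-D3(BJ)/def2-SVP, in electronic energy, the SMD (solvation model based on density) continuum model of toluene in place of the gas phase moves the barrier, counted from the reactant at its lowest located minimum, by 0.9 kcal/mol: the two values count as about the same.

B: And the other solvent?

A: At B3LYP-D3(BJ)/def2-SVP, in electronic energy, the SMD (solvation model based on density) continuum model of acetonitrile in place of the gas phase moves the barrier, counted from the reactant at its lowest located minimum, by 0.7 kcal/mol: the two values count as about the same.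

B: How high is the barrier across the methods?

A: Keeping the structures of the saddle point and of the minima on both sides as B3LYP-D3(BJ)/def2-SVP gave them, the barrier in electronic energy above the minimum at the reactant end of the path in the gas phase is 20.7 kcal/mol at B3LYP-D3(BJ)/def2-SVP, 23.3 kcal/mol at M06-2X/6-311+G(d,p), 22.4 kcal/mol at M06-2X/6-31G(d), 17.9 kcal/mol at PBE0-D3(BJ)/def2-SVP and 25.0 kcal/mol at ωB97M-V/def2-TZVP. The blind forecast of 27.0 kcal/mol for the barrier in electronic energy above the minimum at the reactant end of the path at ωB97M-V/def2-TZVP//B3LYP-D3(BJ)/def2-SVP in the gas phase came out 2.0 kcal/mol too high, which counts as a hit.

B: What does the whole step deliver?

A: The ring closure comes with a reaction energy of -33.0 kcal/mol in electronic energy between the minima at the two ends of the path at ωB97M-V/def2-TZVP//B3LYP-D3(BJ)/def2-SVP in the gas phase.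

B: Take me to the saddle point and the two new bonds.

A: The optimised structure has a C3-C5 distance of 2.37 Å at the transition state. The forecast of 2.35 Å for C3-C5 came out 0.02 Å too short, which counts as a hit. For the other new bond, the same structure has a C8-C7 distance of 2.13 Å. The forecast of 2.15 Å for C8-C7 came out 0.02 Å too long, which counts as a hit. The product end of the path has a C3-C5 distance of 1.58 Å at the product end of the path and a C8-C7 distance of 1.54 Å.

B: What about bond orders?

A: Bond orders are Wiberg bond orders in the IAO basis and charges are IAO charges, at B3LYP-D3(BJ)/def2-SVP. The saddle point shows C3-C5 with a bond order of 0.33 at the transition state and C8-C7 with a bond order of 0.38. Along the diene chain it shows C3-C2 with a bond order of 1.50, C2-C6 with a bond order of 1.39 and C6-C8 with a bond order of 1.45. The remaining reacting double bond stands as C5-C7 with a bond order of 1.48.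

B: Do the tethered carbons change their charges?

A: C8 carries a charge of -0.15 e on C8 at the reactant end of the path and a charge of -0.11 e on C8 at the transition state. C7 carries a charge of -0.15 e on C7 at the reactant end of the path and a charge of -0.14 e on C7 at the transition state.

B: How far along the path does that place the saddle point?

A: C3-C5 has made 34% of its change in bond order, and C8-C7 has made 39% of its change in bond order. On average the two forming bonds stand at 37% of their change in bond order. The blind forecast that the transition state would be central does not hold: the saddle point is early.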